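`C[C:6]1=[CH:2][CH2:8][CH:7]=[C:1](c2ccccc2)[CH2:5]1`

Let me read the ring as drawn. C5 carries H5, and its neighbours are C6, which bears the methyl group, and C1, which bears the phenyl group. C8 carries H8, and its neighbours are C2 and C7, each with a hydrogen and no other group. The double bonds lie between C2 and C6 and between C1 and C7. It is a six-membered ring. C5 and C8 stand opposite each other in it. That is my map.

The reaction as drawn: `C[C:6]1=[CH:2][CH2:8][CH:7]=[C:1](c2ccccc2)[CH2:5]1>>C[c:6]1[cH:2][cH:8][cH:7][c:1](-c2ccccc2)[cH:5]1.[H][H]`.

The step drawn here, read from left to right, is a loss of dihydrogen from a cyclohexa-1,4-diene to an arene.

Now I count the drawn changes. H8-C8 breaks. C5-H5 breaks. H8-H5 forms. So two bonds break and one forms, and the ring ends up as the arene with its methyl and phenyl groups in place.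

What should happen? From the structures alone, one would expect H5 and H8 to leave together through one transition state with no intermediate, so the path should run in one stage. The forecaster reasoned that breaking the two carbon-hydrogen bonds would be the main cost. It reasoned that the hydrogens would have to swing toward each other across the ring. It expected the phenyl group on C1 to lower the barrier a little. The forecaster guessed a figure for the barrier on those grounds. The forecaster reasoned that the carbon-hydrogen bonds would stretch a lot before the hydrogens came close enough to bond, so H8-C8 should change before H8-H5. It expected the transition state to be central, with much of the stretching behind it and H8-H5 still unfinished there.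

Now I need numbers. The level is B3LYP-D3(BJ)/def2-SVP in the gas phase and the energies are given in electronic energy, unless something else is named; a barrier is counted from the minimum at the reactant end of the path. By bond order is meant the Wiberg bond order in the IAO basis, by charge the IAO charge.

Where does the transition state lie?

The transition state lies at 35% of the stretch of the path in which the bonds change. My eye goes to H5 and H8 at that point. At 35% of the stretch of the path in which the bonds change the electronic energy at B3LYP-D3(BJ)/def2-SVP in the gas phase is 46.4 kcal/mol above the minimum at the reactant end of the path, with H8-H5 at 1.03 Å (bond order 0.43), H8-C8 at 1.51 Å (0.45), C5-H5 at 1.50 Å (0.47).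

Do H8-C8 and C5-H5 move as a pair?

Along the path H8-C8 and C5-H5 change together. At the transition state, H8-C8 and C5-H5 are about equally far along. As for the sequence, the blind forecast that H8-C8 would change before H8-H5 along the path has the numbers leaning in its favour: they put H8-C8 ahead, though not by enough on every measure for a firm call. Turning to where the saddle point sits, the blind forecast that the transition state would be central holds: judged by how far the bond changes have come at the transition state, 48% on average (under 40% early, over 60% late), the transition state is central; the per cent of the stretch says where it lies on the way, which is another measure.

How high is the climb?

The climb comes out as a barrier in electronic energy above the minimum at the reactant end of the path at ωB97M-V/def2-TZVP//B3LYP-D3(BJ)/def2-SVP in the gas phase that comes to 49.9 kcal/mol. Right beside it stands a barrier in electronic energy above the minimum at the reactant end of the path at B3LYP-D3(BJ)/def2-SVP in the gas phase that comes to 46.4 kcal/mol. The blind forecast of 42.0 kcal/mol for the barrier in electronic energy above the minimum at the reactant end of the path at B3LYP-D3(BJ)/def2-SVP in the gas phase was 4.4 kcal/mol too low. The blind forecast that the path would run in one stage holds: along the path the bonds change in one stage.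

I stay with H8-H5, H8-C8 and C5-H5 for one more point. At 73% of the stretch of the path in which the bonds change the electronic energy at B3LYP-D3(BJ)/def2-SVP in the gas phase is 32.2 kcal/mol above the minimum at the reactant end of the path, with H8-H5 at 0.78 Å (bond order 0.86), H8-C8 at 1.91 Å (0.09), C5-H5 at 1.89 Å (0.10).

At 73% of that stretch the path is not yet at its end: the energy there lies 33.9 kcal/mol above the minimum at the product end of the path. The whole step carries a reaction energy in electronic energy between the minima at the two ends of the path at B3LYP-D3(BJ)/def2-SVP in the gas phase that comes to -1.7 kcal/mol.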